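`C[C@H:3]1C[N:9]1[CH3:8]`

One methyl group sits on the ring nitrogen N9 and another on the ring carbon C3 of the aziridine `C[C@H]1CN1C`, and the reaction is `C[C@H:3]1C[N:9]1[CH3:8]>>C[C:3]1=[N+:9]([CH2-:8])C1.[H][H]`. In this step, as in every member of its class, a hydrogen-hydrogen bond forms, two carbon-hydrogen bonds break and a carbon-nitrogen single bond becomes a double bond; the members are steps that start from one molecule, all from two public data sets and recomputed here. For the class it counts which bonds change and which of them share an atom, nothing else in the molecule; no member has more than 7 non-hydrogen atoms.

The reactant is a three-membered ring of N9, C3 and one unlabelled methylene carbon. Every ring bond is drawn single, and no atom carries a formal charge. N9 carries the methyl carbon C8, which holds H8 among its three hydrogens. C3 carries H3 beside its methyl group and is a stereocentre as drawn. C3 and C8 have no bond to each other; N9 joins them. The C3-H3 bond breaks, the C8-H8 bond breaks, and the new H3-H8 bond makes one molecule of dihydrogen, `[H][H]`. The other product, `[CH2-:8][N+:9]1=[C:3](C)C1`, has a double bond in the ring, between the nitrogen and the carbon with the methyl group. That ring carbon now has three neighbours, and its stereocentre is gone. N9 bears a formal positive charge, and C8, now a methylene end with two hydrogens, bears a formal negative charge.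

The two barriers are taken from the minimum at the reactant end of the path; one level serves throughout, B3LYP-D3(BJ)/def2-SVP, for geometries and harmonic frequencies too; free energies are for an ideal gas at 1 atm, 298.15 K; in this class one molecule passes through the saddle point. From electronic to Gibbs free energy a barrier adds three changes: zero-point energy, thermal enthalpy, and entropy times minus the temperature. In free energy the barrier of this step reads 74.9 kcal/mol, in electronic energy 81.1 kcal/mol: they differ by the correction, -6.2 kcal/mol. -0.3 kcal/mol is the entropy term by itself: translation and nearly all rotation of the single molecule carry through to the saddle point unchanged. -5.8 kcal/mol is the median correction over 40 of the class's steps, and -6.7 kcal/mol to -4.6 kcal/mol holds four in five of them; the step told here lies inside that range. To estimate a further step of this class, take 5.8 kcal/mol off its electronic barrier and expect to be within 1.2 kcal/mol, as for at least four in five counted steps. For this step the median correction gives 75.3 kcal/mol, the computed barrier 74.9 kcal/mol: a gap of 0.4 kcal/mol, inside the margin. B3LYP-D3(BJ)/def2-SVP puts this step's electronic barrier too low: on the same geometries ωB97M-V/def2-TZVP gives 90.2 kcal/mol.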